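`C[S:8]C.C[C:7](=[O:3])[O:1][OH:6]`

Four bonds are on the worksheet for this step: S8-O6, H6-O3, O6-H6 and O6-O1, and two neighbouring bonds, O1-C7 and C7-O3, have to be watched as well. All six sit in this reaction: `C[S:8]C.C[C:7](=[O:3])[O:1][OH:6]>>C[S:8](C)=[O:6].C[C:7]([OH:3])=[O:1]`. The step drawn here, read from left to right, is an oxidation of a sulfide or thiophene at sulfur by a peracid.

Take the two partners one at a time, the way I would check reagents against a scheme. The sulfide is dimethyl sulfide, `C[S:8]C`. Its reacting atom is S8, and S8 carries two methyl groups and nothing else: two carbon-sulfur single bonds, with no oxygen on the sulfur yet. The peracid is peracetic acid, `C[C:7](=[O:3])[O:1][OH:6]`. Reading along its chain, a methyl group sits on C7, C7 carries O3 by a double bond and O1 by a single bond, O1 is joined to O6, and O6 carries H6. So the oxygen-oxygen bond O6-O1 has the carbonyl carbon C7 on one side and a hydrogen-bearing oxygen on the other, and O6 has no carbon attached to it.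

Now the other side of the arrow. The sulfur product is dimethyl sulfoxide, `C[S:8](C)=[O:6]`, and the other product is acetic acid, `C[C:7](=[O:1])[OH:3]`. Balancing the atoms goes like this. S8-O6 forms, and that is the new bond to sulfur. O6-O1 breaks, so O6 has parted from the peracid's chain. O6-H6 breaks as well, and H6-O3 forms, so the hydrogen ends up on the oxygen that was drawn as the carbonyl oxygen of the peracid. O1-C7 rises to a double bond, and C7-O3 drops to a single bond, so the two oxygens on C7 have traded roles in the acid.

That makes two bonds that form and two that break, with the two carbon-oxygen bonds on C7 changing order in the same step. Of the heavy atoms, O6 alone changes partners. The two methyl groups on S8 stay on S8 in the product, and the methyl group on C7 stays on C7.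

How far a bond has come means the share that it has made of its change in Wiberg bond order between the path's two ends; energies are electronic, at B3LYP-D3(BJ)/def2-SVP, in the gas phase, counted from the complex of the two partners. The step has a barrier of 13.4 kcal/mol and a reaction energy of -42.5 kcal/mol. The saddle point has S8-O6 at 2.11 Å (bond order 0.47), H6-O3 at 1.65 Å (bond order 0.15), O6-H6 at 1.01 Å (bond order 0.71) and O6-O1 at 1.85 Å (bond order 0.48). 29%: so far, on the mean, the four forming and breaking bonds have come at the saddle point; over 74 steps of the class, computed alike, the median is 26%, and the middle eight tenths run from 22% to 32%: this step lies inside that span. Halved at the median of their reaction energies, -41.7 kcal/mol, these steps show a median of 24% at the saddle points of the more downhill half and of 28% in the other half: in this class the bonds have come less far at the saddle points of the more downhill steps; this step is of the more downhill half. The 116 classes computed alike, cut in three by their median reaction energies: in the most downhill third (-107.7 kcal/mol to -31.9 kcal/mol) the classes' saddle points lie at a median of 27%, in the middle third at 40%, in the third at the uphill end (-6.0 kcal/mol to +37.8 kcal/mol) at 51%; this step's class, at -41.7 kcal/mol, is of the first third; for related steps textbooks know this direction, the more downhill the earlier the saddle point, as the Hammond postulate. In this step's class the bonds have come within 6 points of the class's median in eight of ten or more of the steps: so much to allow for on a next step of the class; less far the more downhill that next step is. The def2-SVP basis is too small for the bonds of oxidised sulfur. For steps of this kind the more reliable ωB97M-V/def2-TZVP puts the reaction energy about 10 kcal/mol lower than B3LYP-D3(BJ)/def2-SVP does, which would make it about -52 kcal/mol for this step. At ωB97M-V/def2-TZVP the median reaction energy for this step's class would be about -52 kcal/mol in place of -41.7 kcal/mol.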